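The ring of `C[C@@:4]1(Oc2ccccc2)[CH2:9][CH:5]=[N:2]1` has four atoms. C4 carries a methyl group and a phenoxy group, and it is joined to C9 and N2. C9 is a methylene carbon that links C4 to C5. C5 carries one hydrogen and is drawn with a double bond to N2.

Which bonds change? The step as drawn runs `C[C@@:4]1(Oc2ccccc2)[CH2:9][CH:5]=[N:2]1>>C/[C:4](Oc1ccccc1)=[N:2]\[CH:5]=[CH2:9]`. The step drawn here, read from left to right, is a four-electron ring opening of a 1-azetine. C9-C4 breaks. C9-C5 rises to a double bond, N2-C4 rises to a double bond, and C5-N2 drops to a single bond.

How high is the saddle point on the way from one structure to the other, and is that height one number or several? Unless something else is named, barriers are counted from the reactant at its lowest located minimum and given in electronic energy, in the gas phase, at ωB97M-V/def2-TZVP//B3LYP-D3(BJ)/def2-SVP. For this saddle point, the calculation gives a 28.9 kcal/mol barrier in electronic energy above the reactant at its lowest located minimum at ωB97M-V/def2-TZVP//B3LYP-D3(BJ)/def2-SVP in the gas phase.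

What happens to that figure when the bare electronic energy gives way to other kinds of energy? Zero-point energy is the vibrational energy that a molecule retains even in its vibrational ground state. Once it is included, the step has a 27.4 kcal/mol barrier in electronic energy with zero-point energy above the reactant at its lowest located minimum at ωB97M-V/def2-TZVP//B3LYP-D3(BJ)/def2-SVP in the gas phase.

And with thermal terms? Enthalpy brings a 27.4 kcal/mol barrier in enthalpy above the reactant at its lowest located minimum at ωB97M-V/def2-TZVP//B3LYP-D3(BJ)/def2-SVP in the gas phase. Free energy brings a 27.2 kcal/mol barrier in free energy (harmonic, 1 atm) above the reactant at its lowest located minimum at ωB97M-V/def2-TZVP//B3LYP-D3(BJ)/def2-SVP in the gas phase. The other treatment of the low modes brings a 27.4 kcal/mol barrier in free energy (low modes after Grimme, 1 atm) above the reactant at its lowest located minimum at ωB97M-V/def2-TZVP//B3LYP-D3(BJ)/def2-SVP in the gas phase.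

What does the standard state do? With the harmonic treatment, the change of standard state leads to a 27.2 kcal/mol barrier in free energy (harmonic, 1 M) above the reactant at its lowest located minimum at ωB97M-V/def2-TZVP//B3LYP-D3(BJ)/def2-SVP in the gas phase. With the other treatment of the low modes, it leads to a 27.4 kcal/mol barrier in free energy (low modes after Grimme, 1 M) above the reactant at its lowest located minimum at ωB97M-V/def2-TZVP//B3LYP-D3(BJ)/def2-SVP in the gas phase.

From where is the barrier counted? Up to here every barrier has been counted from the zero named at the outset. The minimum at the reactant end of the path is a starting point of its own, and the computed value from there is a 29.0 kcal/mol barrier in electronic energy above the minimum at the reactant end of the path at ωB97M-V/def2-TZVP//B3LYP-D3(BJ)/def2-SVP in the gas phase.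

Where does the step lead? The step has a reaction energy that comes to -10.0 kcal/mol in electronic energy between the minima at the two ends of the path at ωB97M-V/def2-TZVP//B3LYP-D3(BJ)/def2-SVP in the gas phase. It also has a reaction energy that comes to -14.8 kcal/mol in electronic energy between the minima at the two ends of the path at B3LYP-D3(BJ)/def2-SVP in the gas phase.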